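In the structures of `[CH:8]#[N+:6][CH2-:5].c1ccc(CC[C:3]#[CH:7])cc1>>c1ccc(CC[C:3]2=[CH:7][CH2:5][N:6]=[CH:8]2)cc1`, C3 bears a two-carbon chain that ends in a phenyl ring, C7 and C8 each bear one hydrogen, and C5 bears two hydrogens. The step drawn here, read from left to right, is a 1,3-dipolar cycloaddition of a nitrile ylide to an alkyne. The left side holds two molecules. One is the nitrile ylide, an open three-atom chain with C8 at one end, N6 at the centre and C5 at the other end; the formal positive charge stands on N6, the formal negative charge stands on C5, and the carbon-nitrogen bond on the C8 side is drawn triple. The other is a terminal alkyne, in which C3 is the internal carbon and C7 the terminal one. The right side holds a single neutral molecule with a five-membered ring made up of C3, C7, C5, N6 and C8. Two bonds are new on that side. The two ends of the alkyne differ, and the drawing joins them in one orientation: C8-C3 forms at the chain-bearing carbon, and C5-C7 forms at the terminal carbon. No drawn bond breaks. C3-C7, a triple bond in the alkyne, is a double bond in the ring, and the triple bond of the ylide is a double bond in the ring as well. Of the ring carbons, C5 alone has four single bonds. The two reaction energies told here are taken between the separate, relaxed molecules of the two sides, as the product side's energy less the reactant side's; everything here is at B3LYP-D3(BJ)/def2-SVP in the gas phase, the geometries and harmonic frequencies too; in this class two molecules become one. The electronic reaction energy of this step, -92.8 kcal/mol, becomes -86.4 kcal/mol with zero-point energy: the correction amounts to +6.4 kcal/mol. Every vibration keeps some energy even at absolute zero, its zero-point energy; one molecule made from two has more vibrations than the two had together. Taking every class together, over 22,029 computed steps in which two molecules become one, none larger than 28 non-hydrogen atoms, the median correction is +4.5 kcal/mol, four in five from +3.4 kcal/mol to +5.6 kcal/mol; for a step whose class is not counted, that gives: electronic reaction energy plus 4.5 kcal/mol, margin 1.1 kcal/mol. That margin comes from the classes counted, most of them cycloadditions, and holds less often outside them. Among 296 counted steps of this class the median correction is +5.7 kcal/mol; +5.4 kcal/mol to +6.4 kcal/mol holds four in five; this step lies at the upper end of that range. To estimate the reaction energy with zero-point energy of a further step of this class, add 5.7 kcal/mol to its electronic reaction energy and allow 0.7 kcal/mol, as far as that range reaches from the median; such a margin covers the correction alone and says nothing of how accurate either reaction energy is. On this step, by the count of molecules alone, -92.8 kcal/mol plus 4.5 kcal/mol gives -88.3 kcal/mol, 1.9 kcal/mol from the computed -86.4 kcal/mol: outside the count's margin of 1.1 kcal/mol. With the class known, -92.8 kcal/mol plus 5.7 kcal/mol comes to -87.1 kcal/mol, which leaves 0.7 kcal/mol to the computed -86.4 kcal/mol, inside the class's margin of 0.7 kcal/mol; the nearer estimate is the class's.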